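A chemist planning from the drawing starts where the forecaster started: with the two structures, the list of bonds that change, the level of theory, the medium and the question asked. The forecaster saw no energy, no distance and no charge from the calculation.

The step as drawn is `C/[C:9]([N:1]=[N+:7]=[N-:6])=[N:4]\c1ccc(C2CC2)cc1>>C[c:9]1[n:1][n:7][n:6][n:4]1-c1ccc(C2CC2)cc1`.

As drawn, from left to right, this step is an azide-tetrazole ring closure.

On the left, C9 carries a methyl group and the azide chain N1, N7, N6, and it is double-bonded to N4. N4 carries a phenyl ring with a cyclopropyl group at the para position. N6 is the open end of the chain and bears a formal negative charge, while N7 bears a formal positive charge. The product is drawn with a five-membered ring that holds one carbon and four nitrogens. N4-N6 is the one new bond, and it closes the ring.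

From the structures one would expect N4 to use its lone pair on N6. The forecaster pictured a pericyclic-type closure of a chain of five heavy atoms. The forecaster reasoned that the azide would only have to bend and the chain to wrap up. It thought the main cost would be that bending plus some lost conjugation. It assumed that the azide would have to sit s-cis about the bond from C9 to N1, and it expected that rotation to add a conformational cost to the barrier. The forecaster judged the para cyclopropyl group too remote to change this, and it thought the methyl group on C9 would help a little. It expected a strongly downhill closure since an aromatic ring would form. It argued that the new bond should then still be long at the transition state. The forecaster guessed one value for the barrier and one for N4-N6 at the transition state, and it judged that transition state to be central.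

Now the energies. Energies are given in electronic energy at ωB97M-V/def2-TZVP//B3LYP-D3(BJ)/def2-SVP in the gas phase, unless something else is named, and a barrier is counted from the reactant at its lowest located minimum. The step as a whole comes with a reaction energy of -19.0 kcal/mol in electronic energy between the separate, relaxed molecules of the two sides at ωB97M-V/def2-TZVP//B3LYP-D3(BJ)/def2-SVP in the gas phase. On the way there the molecule has to get over a 14.6 kcal/mol barrier in electronic energy above the reactant at its lowest located minimum at ωB97M-V/def2-TZVP//B3LYP-D3(BJ)/def2-SVP in the gas phase. The blind forecast of 19.0 kcal/mol for the barrier in electronic energy above the reactant at its lowest located minimum at ωB97M-V/def2-TZVP//B3LYP-D3(BJ)/def2-SVP in the gas phase came out 4.4 kcal/mol too high.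

The saddle point at the top of that climb has a single imaginary frequency of 261i cm-1, and along the path the bonds change in one stage.

The ring bond comes next. The finished ring has N4-N6 measuring 1.36 Å at the product end of the path. The number to set beside it is N4-N6 measuring 2.18 Å at the transition state. The forecast of 2.05 Å for N4-N6 came out 0.13 Å too short, which counts as a hit.

The charges are IAO charges and the bond orders are of Wiberg's kind, in the IAO basis, at B3LYP-D3(BJ)/def2-SVP. How far has the new bond come? The calculation shows an N4-N6 bond order of 0.32 at the transition state, and N4-N6 has covered 24% of the way to its product bond order. What of the azide chain and its link to the imine carbon? The optimised structure has a C9-N1 bond order of 1.14, an N4-C9 bond order of 1.68 and an N7-N6 bond order of 2.21.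

The two atoms that join can be followed by their charges. N4 has -0.32 e on N4 at the reactant end of the path, set against -0.24 e on N4 at the transition state. N6 has -0.12 e on N6 at the reactant end of the path, set against -0.07 e on N6 at the transition state.

Now the look of the transition state. The blind forecast that the transition state would be central does not hold: this is an early transition state.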